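`C[c:9]1[n:5][n:10][cH:8][n:1][n:4]1.CCO[C:2](C)=[CH2:3]>>CCO[C@@:2]1(C)[C@@H:8]2[N:10]=[N:5][C@@:9](C)([N:4]=[N:1]2)[CH2:3]1`

`C[c:9]1[n:5][n:10][cH:8][n:1][n:4]1.C[C:2](C)=[CH2:3]>>C[C@:9]12[N:5]=[N:10][C@H:8]([N:1]=[N:4]1)[C:2](C)(C)[CH2:3]2`

Taken from left to right as drawn, each of the two reactions is a Diels-Alder reaction of an azine with an alkene or allene.

Both reactions share one partner on the left-hand side: a tetrazine whose six-membered ring runs C9, N5, N10, C8, N1, N4, with a methyl group on C9 and a hydrogen on C8. The other partner is in each case an alkene, with a terminal methylene carbon, C3, double-bonded to C2. C2 carries a methyl group in both reactions and, beside it, the one group that is changed: an ethoxy group, attached through its oxygen, in the ethoxy member, and a further methyl group in the methyl member. The right-hand side of each reaction is a single bicyclic molecule, with C8 and C9 as bridgeheads and three two-atom bridges between them. Two bonds are new on the right-hand side, C9-C3 and C8-C2. No bond is gone outright. C9-N4, C9-N5, N1-C8 and N10-C8 drop to single bonds, C3-C2 drops to a single bond, and N4-N1 and N5-N10 rise to double bonds. The changed group stands on C2, an atom whose bonds change, on both sides of each reaction; on the right-hand side, C2 is the bridge carbon bonded to C8.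

The four reaction energies are electronic energies, computed for the gas phase; the structures of reactants and products were optimised once, at B3LYP-D3(BJ)/def2-SVP, and both levels use them; for both members the reaction energy is taken between the separate, relaxed molecules of the two sides, right-hand side less left-hand side; which member has the lower, that is the more negative, reaction energy is said only for differences above 1.0 kcal/mol.

The ethoxy member has a reaction energy of -15.9 kcal/mol at B3LYP-D3(BJ)/def2-SVP, the methyl member one of -21.1 kcal/mol: a difference of 5.2 kcal/mol, and the methyl member lies lower.

Taken at ωB97M-V/def2-TZVP, the reaction energy is -19.4 kcal/mol in the ethoxy member's case and -24.7 kcal/mol in the methyl member's: a difference of 5.3 kcal/mol, and the methyl member lies lower.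

The difference, the methyl member's reaction energy less the ethoxy member's, is what a formal exchange would cost or give: the methyl member's reaction forwards together with the ethoxy member's backwards.

Between B3LYP-D3(BJ)/def2-SVP and ωB97M-V/def2-TZVP the shifts in reaction energy are -3.5 kcal/mol for the ethoxy member, -3.6 kcal/mol for the methyl member; with its sign, the difference is -5.2 kcal/mol before and -5.3 kcal/mol after the change, 0.1 kcal/mol apart.

For this class the count runs over 319 pairs, which draw on 277 reactions: a pair's difference changes by a median of 0.6 kcal/mol, against 3.7 kcal/mol for a reaction energy alone, both as sizes; in eight pairs out of ten the change is 1.2 kcal/mol or less; ranking is possible at B3LYP-D3(BJ)/def2-SVP for 233 pairs: at ωB97M-V/def2-TZVP the ranking comes out the same in 198, opposite in 1, too close to call in 34; the pairs counted for the class include this pair.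

On a further pair from this class, the difference at B3LYP-D3(BJ)/def2-SVP serves as the estimate at ωB97M-V/def2-TZVP, to within 1.2 kcal/mol eight times out of ten; the lower member stays the lower in 198 of 233 pairs that can be ranked; for a single reaction energy the median shift is 3.7 kcal/mol: at least twice a difference's 0.6 kcal/mol; whether either level is right in itself, these counts do not say.

For this pair the rule is off by 0.1 kcal/mol, a miss within the 1.2 kcal/mol that covers eight pairs in ten; and the methyl member keeps the lower reaction energy from B3LYP-D3(BJ)/def2-SVP to ωB97M-V/def2-TZVP.

How often such an estimate holds was counted on some computed cases of the class; for further cases it may hold less often.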